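Start with what is drawn. The diene `CC(=O)O/[CH:8]=[CH:1]/[CH:5]=[CH2:6]` carries an acetoxy group on C8, joined through the ester oxygen, while its other end, C6, is a plain methylene. The alkene partner `N#C/[CH:9]=[CH:4]/Cl` has a cyano group on C9 and a chlorine on C4, placed trans across the double bond. In the product `CC(=O)O[C@@H:8]1[CH:1]=[CH:5][CH2:6][C@@H:4](Cl)[C@@H:9]1C#N` C6-C4 and C8-C9 are new bonds, C5-C1 rises to a double bond, and C6-C5, C1-C8 and C4-C9 each drop to a single bond. The reacting atoms form a ring of six at the endo transition state. The product is a cyclohexene with acetoxy, cyano and chloro groups on three neighbouring ring carbons.

How high is the climb? The forecaster reasoned that a cycloaddition of this type without helping groups has a certain usual height. It expected the cyano group and the oxygen on the diene to bring that height down only somewhat. The forecaster judged that the chlorine and the trans geometry would add hardly any help, and it thought the acetoxy group a weaker donor than an alkoxy group. For the reaction energy, the forecaster reasoned that trading two pi bonds for two sigma bonds should release much energy. It expected some of that release to be taken back by lost conjugation at the ester oxygen and at the nitrile, and by three substituents standing side by side.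

A convention before any value: unless something else is named, an energy here is an electronic energy at ωB97M-V/def2-TZVP on geometries from B3LYP-D3(BJ)/def2-SVP in the gas phase, and a barrier is counted from the separated molecules. For this saddle point the calculation finds a barrier of 18.0 kcal/mol in electronic energy above the separated molecules at ωB97M-V/def2-TZVP//B3LYP-D3(BJ)/def2-SVP in the gas phase. The blind forecast of 22.0 kcal/mol for the barrier in electronic energy above the separated molecules at ωB97M-V/def2-TZVP//B3LYP-D3(BJ)/def2-SVP in the gas phase came out 4.0 kcal/mol too high. On the energy of the whole step, the blind forecast of -38.0 kcal/mol for the reaction energy in electronic energy between the separate, relaxed molecules of the two sides at ωB97M-V/def2-TZVP//B3LYP-D3(BJ)/def2-SVP in the gas phase came out 10.5 kcal/mol too high.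

That same saddle point can be quoted in other kinds of energy. Zero-point energy is the vibrational energy that a molecule keeps even in its lowest state. With it included, going from electronic energy to electronic energy with zero-point energy at B3LYP-D3(BJ)/def2-SVP in the gas phase raises the barrier, counted from the separated molecules, by 1.8 kcal/mol. For the enthalpy, going from electronic energy to enthalpy at B3LYP-D3(BJ)/def2-SVP in the gas phase moves the barrier, counted from the separated molecules, by 0.9 kcal/mol, which counts as about the same. Next comes the free energy, where going from electronic energy to free energy (harmonic, 1 atm) at B3LYP-D3(BJ)/def2-SVP in the gas phase raises the barrier, counted from the separated molecules, by 15.2 kcal/mol. Changing the standard state gives a barrier of 31.3 kcal/mol in free energy (harmonic, 1 M) above the separated molecules at ωB97M-V/def2-TZVP//B3LYP-D3(BJ)/def2-SVP in the gas phase. With the low modes treated after Grimme, the result is a barrier of 33.9 kcal/mol in free energy (low modes after Grimme, 1 atm) above the separated molecules at ωB97M-V/def2-TZVP//B3LYP-D3(BJ)/def2-SVP in the gas phase.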